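`[CH:5]#[N+:9][CH2-:7].C1C[C:1](=[O:2])C1>>C1C[C:1]2(C1)[CH:5]=[N:9][CH2:7][O:2]2`

`CC[C:5]#[N+:9][CH2-:7].C1C[C:1](=[O:2])C1>>CC[C:5]1=[N:9][CH2:7][O:2][C:1]12CCC2`

The pair shown is made of two reactions of a single class: from left to right as drawn, a 1,3-dipolar cycloaddition of a nitrile ylide to a carbonyl group each time.

Both reactions have the same ketone on the left-hand side, a four-membered ring whose carbonyl carbon is C1 and whose carbonyl oxygen is O2. The other molecule on the left-hand side is the nitrile ylide, in which C5 is triple-bonded to the positively charged N9, and N9 is bonded to the negatively charged methylene carbon C7. The right-hand side of each reaction is one molecule: a five-membered ring holding one nitrogen and one oxygen atom, which shares one carbon atom with the four-membered ring. Two new bonds appear on the right-hand side of both reactions: C5-C1 forms and C7-O2 forms. C1-O2 drops to a single bond. The carbon-nitrogen triple bond is drawn there as a double bond, and the formal charges on N9 and C7 are gone. The one group that is changed stands on C5: in the hydrogen member a hydrogen atom, in the ethyl member an ethyl group. On the left-hand side it sits on the ylide's terminal carbon, and on the right-hand side on the ring carbon double-bonded to nitrogen. C5 is one of the atoms whose bonds change, so on each side the group sits on such an atom.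

Reaction energies are ranked with their signs, the more negative being the lower, and not ranked at 1.0 kcal/mol or less apart; neither the level nor the medium changes: each number is a reaction energy at B3LYP-D3(BJ)/def2-SVP in the gas phase; right-hand side less left-hand side, taken between the separate, relaxed molecules of the two sides: that is either member's reaction energy; the structures of reactants and products were optimised once, at B3LYP-D3(BJ)/def2-SVP, and their harmonic frequencies come from that level too; each free energy is that of ideal gases at 1 atm and 298.15 K; a product that is one molecule has less free motion than the two reactants had, and only the free energy counts that loss of entropy. The hydrogen member's reaction energy in electronic energy amounts to -52.2 kcal/mol, the ethyl member's to -54.5 kcal/mol; the ethyl member's reaction energy is the lower of the two, by 2.3 kcal/mol. The hydrogen member has a reaction energy of -32.1 kcal/mol in free energy, the ethyl member one of -33.7 kcal/mol; the difference comes to 1.6 kcal/mol, and the lower value belongs to the ethyl member. The difference, the ethyl member's reaction energy less the hydrogen member's, is itself a reaction energy: that of a formal exchange, the ethyl member's reaction run forwards and the hydrogen member's run backwards. On going from electronic energy to free energy the reaction energy of the hydrogen member shifts by +20.1 kcal/mol, the one of the ethyl member by +20.8 kcal/mol; the difference between the two changes by 0.7 kcal/mol, from -2.3 kcal/mol to -1.6 kcal/mol. For 35 pairs from 33 reactions of the class, the median shift of a reaction energy is 19.6 kcal/mol in size, the median change of a difference 0.6 kcal/mol; eight in ten differences change by 0.8 kcal/mol or less; ranking is possible in electronic energy for 25 pairs: in free energy the ranking comes out the same in 19, opposite in none, too close to call in 6; that count includes this pair. For a pair of the class that was not counted, no correction is applied: the difference in electronic energy is taken over in free energy, and eight times out of ten that misses by 0.8 kcal/mol or less; of the 25 ranked pairs the ranking survives in 19; single reaction energies are shifted at least twice as much, 19.6 kcal/mol against 0.6 kcal/mol in the median; agreement between the two settings is counted; the accuracy of the harmonic treatment is a separate matter. The rule, applied to this pair, misses by 0.7 kcal/mol, within the 0.8 kcal/mol allowed; in electronic energy as in free energy, the lower reaction energy belongs to the ethyl member.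

How often such an estimate holds was counted on some computed cases of the class; for further cases it may hold less often.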